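Which bonds have to be made and broken in `C[CH2:5][CH2:9][N:2](N)C(N)=O>>[H]/[C-:9]=[N+:2](\N)C(N)=O.C[CH3:5]`?

What changes in this step is this: a carbon-hydrogen bond forms, a carbon-carbon bond breaks, a carbon-hydrogen bond breaks and a carbon-nitrogen single bond becomes a double bond; the class of this step holds steps that start from one molecule, taken from two public data sets and computed anew, that share one pattern of such changes with it. The class takes in which changing bonds share an atom and leaves out all else in a structure; in size the members go up to 10 non-hydrogen atoms.

Which named atoms take part in these changes? C5-H9 is the new bond, and C9-H9 and C9-C5 are the two that break. H9 passes from C9 to C5, and C5 parts from C9 in the same step.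

What is the reactant? It is a single open-chain molecule with a three-carbon chain on N2. N2 also bears an amino group and a carbamoyl group, whose carbon carries a second amino group and a doubly bonded oxygen.

What sits at the reacting atoms? C9 is the methylene carbon bound to N2, and H9 is one of its two hydrogens. C5 is the next carbon of the chain, a methylene that carries the terminal methyl group.

What comes out? Two molecules do. One is ethane, in which C5 is a methyl carbon with the former H9 as its third hydrogen. The other holds the new C9-N2 double bond: C9 bears one hydrogen and a formal negative charge, and N2 bears a formal positive charge.

What shape do the reacting atoms take at the saddle point? Three of the four named atoms form a ring there, and the other labelled atom lies outside it.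

Both barriers are electronic energies in the gas phase, counted from the minimum at the reactant end of the path, on geometries from B3LYP-D3(BJ)/def2-SVP.

This step's barrier is 74.5 kcal/mol at B3LYP-D3(BJ)/def2-SVP and 79.0 kcal/mol at ωB97M-V/def2-TZVP: it moves by +4.5 kcal/mol. Over 94 steps of the class, computed alike, that change has a median of +5.3 kcal/mol; its middle eight tenths run from +0.8 kcal/mol to +9.3 kcal/mol: this step lies inside that span. In eight of ten or more of these steps the class's median, added to the barrier at B3LYP-D3(BJ)/def2-SVP, gave the barrier at ωB97M-V/def2-TZVP to within 4.5 kcal/mol: on a next step of the class computed alike allow for that much. Taken as it is, this step's barrier at B3LYP-D3(BJ)/def2-SVP misses the one at ωB97M-V/def2-TZVP by 4.5 kcal/mol; the sum with the median, 79.8 kcal/mol, is 0.8 kcal/mol off, within the allowance. This step is one of the 94 steps counted.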